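What did the forecaster think on seeing these structures? The forecaster pictured a ring of six reacting atoms in which the alcohol hands two hydrogens to the alkyne. Let me put the molecules in front of you. The reactants are `[CH:6]#[CH:7]` and `C[CH:3](O)[CH:8](C)C`, and the products are `[CH2:7]=[CH2:6]` and `C[C:3](O)=[C:8](C)C`. Read the labels with me. In the alcohol, C3 bears the hydroxyl group, a methyl group and H3. Its neighbour C8 bears two methyl groups and H8. Between the reactant and product pictures C3-H3 breaks and C8-H8 breaks, C7-H3 forms and C6-H8 forms. The bond C3-C8 rises to a double bond, and C7-C6 is a triple bond in the reactant and a double bond in the product.

How did the reasoning toward a barrier run? The forecaster reasoned that the hydroxyl group should make the hydrogen on its carbon easier to pull off, since the oxygen lone pair would stabilise the growing double bond. It reasoned that the two methyl groups would likewise steady the neighbouring carbon. Both effects were expected to bring the barrier down compared with a plain alkane as hydrogen source. Against that, the forecaster argued that four bonds changing in one ring should cost a good deal of energy, and the barrier guess was pitched on that balance.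

And the geometry? The forecaster thought that the alkyne would gain much energy on becoming an alkene, so that the transition state should be pulled somewhat toward the reactants. The breaking bond at the tertiary carbon was therefore expected to be stretched only moderately, while the forming bond to the carbinol hydrogen was expected to be the longer of the two. The overall look of the transition state was guessed to be central.

Bond orders (Wiberg, IAO basis) and IAO charges are ours, at B3LYP-D3(BJ)/def2-SVP on the geometries of the RGD1 data set. The saddle point and the energies are that set's own: electronic energies at B3LYP-D3/TZVP in the gas phase, each side as the set optimised it, each molecule on its own. The set assigned the saddle point to this reaction with a trained classifier, and it reports no path followed from it at a DFT level.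

Now you can look at the saddle point, and we begin with the hydrogen that leaves the carbinol carbon. The optimised structure has C7-H3 measuring 1.34 Å at the transition state and C3-H3 measuring 1.37 Å. For the forming bond of this pair, the forecast of 1.48 Å for C7-H3 is 0.14 Å longer than the calculated value and counts as a hit. What about the other hydrogen? Here the geometry shows C8-H8 measuring 1.26 Å and C6-H8 measuring 1.53 Å. On the breaking bond at the tertiary carbon: the forecast of 1.34 Å for C8-H8 is 0.08 Å longer than the calculated value and counts as a hit.

How far has each bond come in terms of bond order? For the bonds to H3, C7-H3 has made 51% of its change in bond order, and C3-H3 has made 52% of its change in bond order. For the bonds to H8, C8-H8 has made 37% of its change in bond order, and C6-H8 has made 35% of its change in bond order. Over the set, the four forming and breaking bonds have made 44% of their change in bond order on average, and the analysis assigns a synchronicity of 0.88 at the transition state. The blind forecast that the transition state would be central holds: this is a central transition state.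

That leaves the energies. The calculation yields a reaction energy of -19.8 kcal/mol. For the back reaction it has a reverse barrier above the separate products that comes to 63.1 kcal/mol. How high is the climb in the forward direction? It comes out as a 43.3 kcal/mol barrier above the separate reactants. On this height, the blind forecast of 40.0 kcal/mol for the barrier lies 3.3 kcal/mol under the calculated value.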